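Notes to self on the rearrangement `[H]/N=[C:8](/N)[CH2:4][N:3]=[C:5]=O>>[H]/N=[C:8](/N)[N:3]1[C:5](=O)[CH2:4]1`. Looking at the two structures, the forecaster pictured a shift of the amidine carbon C8 from the methylene carbon C4 over to the isocyanate nitrogen N3. The forecaster thought that this shift would be coupled to closure of C4 onto the isocyanate carbon C5. The forecaster reasoned that C8 could travel as a cation-like bridging unit steadied by its two nitrogen lone pairs, and that the lone pair on N3 could take it up. The forecaster mistook the skeleton for a saturated one, though of the reacting atoms only C4 is saturated, and judged that its rearrangement with no help from solvent or catalyst should cost a great deal of energy. The forecaster argued that the small carbonyl-bearing ring of the product should make the step energetically costly, so the saddle point should look like the product. From that it expected a late transition state, with the old link from C4 to C8 stretched a long way and the new link from C8 to N3 somewhat beyond a normal single bond.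

What the drawings themselves say. The reactant is `[H]/N=[C:8](/N)[CH2:4][N:3]=[C:5]=O` and the product is `[H]/N=[C:8](/N)[N:3]1[CH2:4][C:5]1=O`. C4-C5 forms, C8-N3 forms, and C4-C8 breaks. The product holds a ring of three atoms: N3, C5 and C4, with the amidine group now hanging on N3. At the saddle point the reacting atoms C4, C5, N3 and C8 make a ring of four atoms.

Now the geometry, starting with the migrating carbon and its new partner. The optimised saddle point has C8-N3 at 1.78 Å at the transition state, against C8-N3 at 1.42 Å at the product end of the path. On that distance, the blind forecast of 1.65 Å for C8-N3 at the transition state is 0.13 Å shorter than the calculated value and counts as a hit. Next the bond that C8 gives up. It starts with C4-C8 at 1.53 Å at the reactant end of the path, and the calculation finds C4-C8 at 1.78 Å at the transition state. The forecast of 2.10 Å for C4-C8 is 0.32 Å longer than the calculated value. For the ring-closing contact I note C4-C5 at 1.52 Å and C4-C5 at 1.49 Å at the product end of the path.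

How far has each bond come? A convention to keep in mind: by bond order is meant the Wiberg bond order in the IAO basis, by charge the IAO charge, at B3LYP-D3(BJ)/def2-SVP. By that measure C4-C5 has made 88% of its change in bond order at the transition state, while C8-N3 has made 47% of its change in bond order. For the breaking bond, C4-C8 has made 44% of its change in bond order. As for the sequence, along the path C4-C5 changes before C8-N3, and along the path C4-C8 lags behind C4-C5. The isocyanate link itself shows an N3-C5 bond order of 1.35 at the transition state. Averaged over the set, the three forming and breaking bonds have made 60% of their change in bond order on average. Regarding where the saddle point sits on the path, the blind forecast that the transition state would be late does not hold: the transition state is central.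

The mode that carries the molecule over the top has a single imaginary frequency of 636i cm-1. In it, of the stretching of the three forming and breaking bonds in the imaginary mode, C8-N3 makes up 44%, and of the stretching of the three forming and breaking bonds in the imaginary mode, C4-C8 makes up 41%.

Energies come at the end of these notes. Convention for them: unless something else is named, an energy here is an electronic energy at ωB97M-V/def2-TZVP on geometries from B3LYP-D3(BJ)/def2-SVP in the gas phase, and a barrier is counted from the minimum at the reactant end of the path. The two ends of the path are separated by a reaction energy in electronic energy between the minima at the two ends of the path at ωB97M-V/def2-TZVP//B3LYP-D3(BJ)/def2-SVP in the gas phase that comes to 32.1 kcal/mol. The climb to the saddle point comes out as a barrier of 96.3 kcal/mol in electronic energy above the minimum at the reactant end of the path at ωB97M-V/def2-TZVP//B3LYP-D3(BJ)/def2-SVP in the gas phase. For the height, the blind forecast of 55.0 kcal/mol for the barrier in electronic energy above the minimum at the reactant end of the path at ωB97M-V/def2-TZVP//B3LYP-D3(BJ)/def2-SVP in the gas phase lies 41.3 kcal/mol under the calculated value.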